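On seeing `CCOc1ccc[n:3]c1.C1C[CH:2]([Br:4])C1>>CCOc1ccc[n+:3]([CH:2]2CCC2)c1.[Br-:4]`, the forecaster reasoned that two neutral molecules would have to separate charge on the way to a charged ring and a bromide anion. The step drawn here, read from left to right, is a Menshutkin-type alkylation of an azine at nitrogen by an alkyl halide. Partner A is `CCOc1ccc[n:3]c1`, which bears N3, and partner B is `[Br:4][CH:2]1CCC1`, which bears C2 and Br4.

What can be read off each partner before any estimate is attempted? Partner A has a six-membered ring with one nitrogen in it. One ring carbon lies between N3 and the carbon that bears the ethoxy group. The forecaster reasoned that this ethoxy group would be unable to feed the nitrogen lone pair. It expected a slight inductive pull, which would leave N3 close to the nitrogen of a plain pyridine. Partner B is a four-membered carbon ring with one bromine on it. That bromine is Br4, and it sits on C2, which also bears a hydrogen and two ring neighbours. The forecaster argued that the compressed ring angle would make any flattening at C2 costly. It expected the secondary carbon to add a further cost. The forecaster concluded that both effects should raise the barrier over that of a simple primary bromide. For the geometry, the forecaster pictured C2-Br4 as stretched and N3-C2 as still long. It judged that charge development would be incomplete, and that the transition state would be central.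

Each of these claims needs its own number, and the distances come first. The bond that breaks is C2-Br4. The path opens with C2-Br4 at 1.99 Å at the reactant end of the path, and the optimised transition state shows C2-Br4 at 2.61 Å at the transition state. The forecast of 2.45 Å for C2-Br4 came out 0.16 Å too short. The bond that forms is N3-C2. The same structure has N3-C2 at 2.36 Å. The forecast of 2.15 Å for N3-C2 came out 0.21 Å too short. The path closes on N3-C2 at 1.48 Å at the product end of the path. And how straight is the line of attack? The three reacting atoms span an angle N3-C2-Br4 of 156° at the transition state.

A distance alone leaves open how much bond is present, so a second measure is needed. The charges are IAO charges and the bond orders are of Wiberg's kind, in the IAO basis, at B3LYP-D3(BJ)/ma-def2-SVP (with p functions on hydrogen). What do the two bonds hold at the top of the path? The calculation has a bond order of 0.23 for N3-C2 at the transition state and a bond order of 0.41 for C2-Br4. How far has each one travelled from its starting value? N3-C2 stands at 24% of its change in bond order, and C2-Br4 stands at 56% of its change in bond order. On average the two forming and breaking bonds stand at 40% of their change in bond order. Expressed as one figure, this is a synchronicity of 0.60 at the transition state. What kind of transition state is this, then? The blind forecast that the transition state would be central holds: this is a central transition state. Does anything interrupt the path? The path has a single stage. On the sequence of the changes, along the path C2-Br4 changes before N3-C2.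

Which atoms carry what? Each charge needs its value at both points to mean anything. N3 goes from a charge of -0.32 e on N3 at the reactant end of the path to a charge of -0.22 e on N3 at the transition state. C2 goes from a charge of -0.10 e on C2 at the reactant end of the path to a charge of 0.10 e on C2 at the transition state. Br4 goes from a charge of -0.16 e on Br4 at the reactant end of the path to a charge of -0.68 e on Br4 at the transition state. Across the two partners, partner A has given up 0.18 e of charge at the transition state, and partner B has taken up 0.18 e of charge at the transition state.

What remains is the price of this arrangement, and before any price is quoted its terms must be clear. Unless something else is named, an energy here is an electronic energy at B3LYP-D3(BJ)/def2-TZVP on geometries from B3LYP-D3(BJ)/ma-def2-SVP (with p functions on hydrogen) in a conductor-like polarizable continuum model of acetonitrile, and a barrier is counted from the separated molecules; the geometries were optimised in that medium too. Partner A needs 1.4 kcal/mol of electronic energy to distort partner A into its transition-state shape at B3LYP-D3(BJ)/ma-def2-SVP (with p functions on hydrogen) in a conductor-like polarizable continuum model of acetonitrile. Partner B needs 22.1 kcal/mol of electronic energy to distort partner B into its transition-state shape at B3LYP-D3(BJ)/ma-def2-SVP (with p functions on hydrogen) in a conductor-like polarizable continuum model of acetonitrile. Once distorted, the two meet with an electronic interaction energy of -7.5 kcal/mol between the two distorted partners at the transition state at B3LYP-D3(BJ)/ma-def2-SVP (with p functions on hydrogen) in a conductor-like polarizable continuum model of acetonitrile. The 1.4 kcal/mol of electronic energy to distort partner A, the 22.1 kcal/mol of electronic energy to distort partner B and the electronic interaction energy of -7.5 kcal/mol between them add up to the barrier of 16.0 kcal/mol in electronic energy above the separated molecules at B3LYP-D3(BJ)/ma-def2-SVP (with p functions on hydrogen) in a conductor-like polarizable continuum model of acetonitrile. What does the surrounding continuum contribute? Going from the gas phase to a conductor-like polarizable continuum model of acetonitrile at B3LYP-D3(BJ)/ma-def2-SVP (with p functions on hydrogen), both on the geometries optimised in a conductor-like polarizable continuum model of acetonitrile, in electronic energy, lowers the barrier, counted from the separated molecules, by 6.2 kcal/mol. How do the two sides of the step compare? The calculation reports a -18.1 kcal/mol reaction energy in electronic energy between the separate, relaxed molecules of the two sides at B3LYP-D3(BJ)/def2-TZVP//B3LYP-D3(BJ)/ma-def2-SVP (with p functions on hydrogen) in a conductor-like polarizable continuum model of acetonitrile. One question is left: how much does the height depend on the functional and the basis set? With the saddle point and the minima on both sides kept as optimised at B3LYP-D3(BJ)/ma-def2-SVP (with p functions on hydrogen), the barrier in electronic energy above the separated molecules in a conductor-like polarizable continuum model of acetonitrile comes to 16.0 kcal/mol at B3LYP-D3(BJ)/ma-def2-SVP (with p functions on hydrogen), 23.0 kcal/mol at M06-2X/def2-TZVP, 21.3 kcal/mol at PBE0-D3(BJ)/def2-TZVP, 21.8 kcal/mol at ωB97M-V/def2-TZVP and 17.5 kcal/mol at B3LYP-D3(BJ)/def2-TZVP. The blind forecast of 25.0 kcal/mol for the barrier in electronic energy above the separated molecules at B3LYP-D3(BJ)/def2-TZVP//B3LYP-D3(BJ)/ma-def2-SVP (with p functions on hydrogen) in a conductor-like polarizable continuum model of acetonitrile came out 7.5 kcal/mol too high.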